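As drawn in `c1(=O)[nH]c[n:9]c2c1nnn2[C@@H]1C[C@H](CO)[C@H]([C@H]1CO)CO.c1cc([CH2:1][Br:5])ccc1F>>[CH2:1](c1ccc(F)cc1)[n+:9]1c2c(nnn2[C@@H]2C[C@@H]([C@H]([C@H]2CO)CO)CO)c(=O)[nH]c1.[Br-:5]`, C1 of the fluorobenzyl bromide carries Br5 and a benzene ring with fluorine para to C1, while N9 of the substrate is a ring nitrogen between a ring carbon bearing one hydrogen and a ring-fusion carbon. The substrate has a six-membered ring fused to a five-membered ring, and a cyclopentane with three hydroxymethyl groups stands on a nitrogen of the five-membered ring. In `n1(c2c(c([nH]c[n:9]2)=O)nn1)[C@@H]1C[C@@H]([C@@H](CO)[C@H]1CO)CO.[CH3:1][Br:5]>>[n+:9]1(c2n([C@H]3[C@@H]([C@@H]([C@@H](CO)C3)CO)CO)nnc2c(=O)[nH]c1)[CH3:1].[Br-:5]` the substrate meets bromomethane, where C1 carries Br5 and three hydrogens. The one change is the group on C1. In both members N9-C1 forms and C1-Br5 breaks, giving a cationic ring system and bromide. Each step is a displacement of halide from an alkyl halide by a pyridine-type ring nitrogen.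

The forecaster reasoned that the aromatic ring next to C1 could stabilize positive character there. It also expected the added polarizability to help a charge-separated transition state. Bromomethane should offer no such help. The forecaster argued that the larger partner would pay a penalty on approach to N9. Stronger binding between the benzyl partner and the substrate might also raise the apparent barrier. The forecaster judged that these penalties would offset only part of the benzylic advantage. It expected the fluorobenzyl bromide member to have the lower barrier, and it guessed a figure for the gap.

Numbers mean gas-phase electronic energy, measured from the complex of both partners, except where stated. The origin of the coordinates and energies is OrbMol v2, a neural network potential. On the direction of the effect, the blind forecast that the fluorobenzyl bromide member would have the lower barrier holds: the barrier for the fluorobenzyl bromide member, 30.9 kcal/mol, is lower than that for the bromomethane member, 36.0 kcal/mol. In the calculation, the barrier of the fluorobenzyl bromide member lies 5.1 kcal/mol below that of the bromomethane member. The blind guess of 3.0 kcal/mol for the gap by which the fluorobenzyl bromide member would lie below the other, proved 2.1 kcal/mol too small. The barrier comes from one initial conformer.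

Attention now turns to the two transition states, one bond at a time. The group that was changed stands on C1. The bond to ask about next is the one that N9 makes to this carbon. For this forming bond, N9-C1 at the transition state of the fluorobenzyl bromide member, 2.02 Å, is longer than that bond at the transition state of the bromomethane member, 1.90 Å. Then comes the breaking bond at the same carbon, where C1-Br5 at the transition state of the bromomethane member, 2.52 Å, is shorter than that bond at the transition state of the fluorobenzyl bromide member, 2.77 Å. The potential mimics ωB97M-V/def2-TZVPD.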